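Let us start at the board with what is drawn: `C/[N+:3]([CH2-:9])=[CH:2]/C.FC(F)(F)[CH:8]=[CH2:5]>>C[N:3]1[CH2:9][CH2:5][C@H:8](C(F)(F)F)[C@@H:2]1C`. N3 carries a methyl group. C2, next to it, carries a methyl group and a hydrogen, and C9, on the other side of N3, is a bare methylene end. On the alkene, C8 carries the trifluoromethyl group, and C5 is a plain methylene end. The drawing puts a formal positive charge on N3 and a formal negative charge on C9, and the product on the right of the arrow carries no formal charge.

As drawn, from left to right, this step is a 1,3-dipolar cycloaddition of an azomethine ylide to an alkene.

Partner A is `[CH2-:9]/[N+:3](C)=[CH:2]\C`, which bears C2, N3 and C9, and partner B is `[CH2:5]=[CH:8]C(F)(F)F`, which bears C5 and C8.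

Reading across the arrow, we find two new bonds, C2-C8 and C9-C5, and a five-membered ring closes through N3. C2-N3 drops to a single bond, and C8-C5 drops to a single bond. In the product ring, C2 with its methyl group and C8 with its trifluoromethyl group are direct neighbours.

What would we look for from these structures alone? The forecaster judged that a reactive partner A and an inductively activated partner B should meet over a low barrier. The forecaster reasoned that C9 would hold most of the negative charge and that C5 would be the electrophilic end of the alkene. It reasoned that repulsion between the groups on C2 and C8 should hold C2-C8 back, along with a weaker electronic match. The forecaster expected C9-C5 to be the more advanced bond at the transition state, with C2-C8 the longer of the two.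

Now let us go to the saddle point, where the optimised structure has lengths of 2.63 Å for C2-C8 and 2.47 Å for C9-C5 at the transition state. The forecast of 2.50 Å for C2-C8 proved 0.13 Å too short, which counts as a hit. Now C9-C5: the forecast of 2.20 Å for C9-C5 proved 0.27 Å too short.

For the next question, charges are IAO charges and bond orders are Wiberg bond orders in the IAO basis, at B3LYP-D3(BJ)/def2-SVP. How far has each new bond come? C2-C8 stands at 14% of its change in bond order at the transition state, and C9-C5 stands at 20% of its change in bond order. The blind forecast that C9-C5 would be further along than C2-C8 at the transition state has the numbers leaning in its favour: they put C9-C5 ahead, though not by enough on every measure for a firm call. This is an early transition state.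

Which partner gives electrons as the two meet? Partner A has given up 0.20 e of charge at the transition state, and partner B has taken up 0.20 e of charge at the transition state. Turning to the frontier orbitals, the gap from the HOMO of partner B to the LUMO of partner A at B3LYP-D3(BJ)/def2-SVP, 8.6 eV, is larger than the gap from the HOMO of partner A to the LUMO of partner B at B3LYP-D3(BJ)/def2-SVP, 3.2 eV.

How high is the climb, and where does the step end? We fix our terms here: the level is ωB97M-V/def2-TZVP//B3LYP-D3(BJ)/def2-SVP in the gas phase, the energies are given in electronic energy and a barrier is counted from the complex of the two partners, unless something else is named. The calculation arrives at a barrier that comes to 2.1 kcal/mol in electronic energy above the complex of the two partners at ωB97M-V/def2-TZVP//B3LYP-D3(BJ)/def2-SVP in the gas phase. The blind forecast of 7.0 kcal/mol for the barrier in electronic energy above the complex of the two partners at ωB97M-V/def2-TZVP//B3LYP-D3(BJ)/def2-SVP in the gas phase proved 4.9 kcal/mol too high. At the end of the path we come to a -65.2 kcal/mol reaction energy in electronic energy between the minima at the two ends of the path at ωB97M-V/def2-TZVP//B3LYP-D3(BJ)/def2-SVP in the gas phase.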